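`C1N[C@H]1[C:8](=[O:7])[C:6]#[CH:4]`

At the saddle point the reacting atoms H4, C4, C6, C8 and O7 form a ring of five atoms, and every bond that changes lies in it. The case is the step `C1N[C@H]1[C:8](=[O:7])[C:6]#[CH:4]>>C1N[C@H]1[C+:8]([OH:7])[C:6]#[C-:4]`. In the reactant `[CH:4]#[C:6][C:8](=[O:7])[C@H]1CN1` the carbonyl carbon C8 carries the aziridine ring on one side and the ethynyl group on the other; C6 is the alkyne carbon bonded to C8, and C4 is the terminal carbon that holds H4. The hydrogen travels from the end of the alkyne to the carbonyl oxygen: C4-H4 breaks and O7-H4 forms. In the drawn product `[C-:4]#[C:6][C+:8]([OH:7])[C@H]1CN1` the bond O7-C8 drops to a single bond, C8 bears a formal positive charge and C4 a formal negative one. The aziridine ring is drawn alike on both sides of the arrow and takes no part.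

The saddle point and the minima on both sides of it were optimised at B3LYP-D3(BJ)/def2-SVP; the other levels discussed are single points on those geometries. Two questions are open. How much does the barrier move when the level is changed? And how high is it at each level?

A convention comes before any answer: energies are given in electronic energy at B3LYP-D3(BJ)/def2-SVP in the gas phase, unless something else is named, and a barrier is counted from the minimum at the reactant end of the path.

The shifts are taken up ahead of the barriers themselves, beginning with the level that keeps the basis set of the optimisation. The calculation gives that going from B3LYP-D3(BJ)/def2-SVP to B3LYP/def2-SVP//B3LYP-D3(BJ)/def2-SVP, in electronic energy in the gas phase, moves the barrier, counted from the minimum at the reactant end of the path, by 0.6 kcal/mol, which counts as about the same. For the remaining level, the calculation gives that going from B3LYP-D3(BJ)/def2-SVP to ωB97M-V/def2-TZVP//B3LYP-D3(BJ)/def2-SVP, in electronic energy in the gas phase, moves the barrier, counted from the minimum at the reactant end of the path, by 0.1 kcal/mol, which counts as about the same.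

What these statements cover is this one saddle point and these three levels, and nothing beyond them is claimed. As for the heights of the hydrogen transfer, the calculation gives that on the geometries optimised at B3LYP-D3(BJ)/def2-SVP, the saddle point's and those of the minima on both sides, the barrier in electronic energy above the minimum at the reactant end of the path in the gas phase comes to 78.9 kcal/mol at B3LYP-D3(BJ)/def2-SVP, 79.5 kcal/mol at B3LYP/def2-SVP and 78.8 kcal/mol at ωB97M-V/def2-TZVP.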